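At the reactant end of the path, before any bond has started to change, there is one neutral molecule, `C[n:7]1[n:2][n:5][c:8](-c2ccc(-c3ccccn3)o2)[n:3]1`. The step as drawn runs `C[n:7]1[n:2][n:5][c:8](-c2ccc(-c3ccccn3)o2)[n:3]1>>C[N-:7][N+:3]#[C:8]c1ccc(-c2ccccn2)o1.[N:2]#[N:5]`. As drawn, from left to right, this step is a loss of dinitrogen from a 2,5-disubstituted tetrazole to a nitrile imine.

The tetrazole ring of the reactant has five atoms, four nitrogens and one carbon. Going round it from the nitrogen that bears the methyl group, the ring runs N7, N2, N5, C8, N3 and closes back on N7. N7 carries the methyl group and C8 carries a furan ring, while N2, N5 and N3 carry no group at all. N3 is bonded to both N7 and C8, so it stands between the two substituted ring atoms. The furan is attached to C8 through one of the two carbons next to its oxygen. The other carbon next to that oxygen carries a pyridine ring, bonded through the carbon beside the pyridine nitrogen.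

Two bonds of the tetrazole ring break: C8-N5 and N7-N2. They are not neighbours in the sense of sharing an atom; they lie on the two sides of the pair N2 and N5, and each ends at one atom of that pair. N5 is bonded to C8 and N2 is bonded to N7, and with both of these bonds broken, the pair leaves as `[N:2]#[N:5]`, with N2-N5 drawn as a triple bond. No bond forms between atoms that were separate in the reactant.

What stays behind is the open chain of `C[N-:7][N+:3]#[C:8]c1ccc(-c2ccccn2)o1`, in which C8, N3 and N7 are linked in that order. C8-N3 is drawn there as a triple bond, and N3-N7 is drawn as a single bond. N3 bears a formal positive charge and N7, still carrying its methyl group, bears a formal negative charge. C8 keeps its furan ring, and the pyridine ring stays on the far carbon of the furan, so both rings are drawn alike on the two sides of the reaction.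

Energies are electronic, at B3LYP-D3(BJ)/def2-SVP in the gas phase, counted from the minimum at the reactant end of the path; how far a bond has come means the share made of its change in Wiberg bond order between the path's two ends. 43.5 kcal/mol is the barrier, +21.6 kcal/mol the reaction energy. The saddle point in numbers: C8-N5 1.81 Å (bond order 0.53) and N7-N2 2.11 Å (bond order 0.36). At the saddle point the two breaking bonds have come 66% of their way on the mean; its class, 328 steps computed alike, has a median of 68%, with eight of ten from 67% to 71%: this step lies at the lower edge of that span, within a point of its end. Up to a reaction energy of +20.2 kcal/mol, their median, these steps make up the less uphill half, with saddle points at a median of 68%; the other half at 68%: within a point of each other: in this class the two halves do not part; this step is of the more uphill half. From class to class: of the 167 classes computed alike, the third whose median reaction energies are the most downhill (-107.9 kcal/mol to -35.0 kcal/mol) has its classes' saddle points at a median of 26%, the middle third 39%, the third at the uphill end (-7.8 kcal/mol to +38.4 kcal/mol) 51%; this step's class, at +20.2 kcal/mol, is of the last third; for related steps textbooks know this direction, the more downhill the earlier the saddle point, as the Hammond postulate. A next step of this step's class has 3 points to allow for around the class's median: eight of ten or more of its steps keep within that.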